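`C[N+:3](=[CH2:8])[N-:4]C(=O)C(F)(F)F.C[Se][CH:1]=[CH2:5]`

C8-C1 and N4-C5 are the two bonds to be made in `C[N+:3](=[CH2:8])[N-:4]C(=O)C(F)(F)F.C[Se][CH:1]=[CH2:5]>>C[Se][C@@H:1]1[CH2:8][N:3](C)[N:4](C(=O)C(F)(F)F)[CH2:5]1`. On the same drawing C8-N3 drops to a single bond, and C1-C5 drops to a single bond as well. The partner `[CH2:8]=[N+:3](C)[N-:4]C(=O)C(F)(F)F` supplies the chain C8, N3, N4, and `[CH2:5]=[CH:1][Se]C` supplies C1 and C5, with the methylseleno group on C1. N3 keeps its methyl group, and N4 keeps its carbonyl group with the trifluoromethyl group behind it. The product `C[Se][C@@H]1CN(C)N(C(=O)C(F)(F)F)C1` carries a five-membered ring. The step drawn here, read from left to right, is a 1,3-dipolar cycloaddition of an azomethine imine to an alkene. The transition state of this step has the exo shape, with the methylseleno group as the reference group.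

How high is the barrier at this saddle point? Does it remain a single number when the kind of energy changes, when the level of theory changes, or when a solvent is brought in? To fix a starting point, the level is ωB97M-V/def2-TZVP//B3LYP-D3(BJ)/def2-SVP in the gas phase, the energies are given in electronic energy and a barrier is counted from the separated molecules, unless something else is named. On that footing the calculation finds a barrier of 13.0 kcal/mol in electronic energy above the separated molecules at ωB97M-V/def2-TZVP//B3LYP-D3(BJ)/def2-SVP in the gas phase.

This bare electronic energy opens a sequence of kinds of energy for the same saddle point. Vibrations enter with a barrier of 14.3 kcal/mol in electronic energy with zero-point energy above the separated molecules at ωB97M-V/def2-TZVP//B3LYP-D3(BJ)/def2-SVP in the gas phase. The thermal step to the next kind gives a barrier of 13.8 kcal/mol in enthalpy above the separated molecules at ωB97M-V/def2-TZVP//B3LYP-D3(BJ)/def2-SVP in the gas phase. The free energy of activation is the difference in Gibbs energy between the transition state and the separated reactants at a stated temperature and standard state. The step to this kind brings a barrier of 27.8 kcal/mol in free energy (harmonic, 1 atm) above the separated molecules at ωB97M-V/def2-TZVP//B3LYP-D3(BJ)/def2-SVP in the gas phase. A separate treatment of the low modes yields a barrier of 28.6 kcal/mol in free energy (low modes after Grimme, 1 atm) above the separated molecules at ωB97M-V/def2-TZVP//B3LYP-D3(BJ)/def2-SVP in the gas phase. Changing the standard state leads to a barrier of 26.0 kcal/mol in free energy (harmonic, 1 M) above the separated molecules at ωB97M-V/def2-TZVP//B3LYP-D3(BJ)/def2-SVP in the gas phase. The same change, applied to the other treatment of the vibrations, leads to a barrier of 26.7 kcal/mol in free energy (low modes after Grimme, 1 M) above the separated molecules at ωB97M-V/def2-TZVP//B3LYP-D3(BJ)/def2-SVP in the gas phase.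

The geometries now stay fixed, and the method for the energy is exchanged. The barrier in electronic energy above the separated molecules in the gas phase, always with the saddle point and the minima on both sides as optimised at B3LYP-D3(BJ)/def2-SVP, comes to 6.7 kcal/mol at B3LYP-D3(BJ)/def2-SVP, 9.2 kcal/mol at M06-2X/6-31G(d), 10.1 kcal/mol at PBE0-D3(BJ)/def2-TZVP and 13.0 kcal/mol at ωB97M-V/def2-TZVP. Two of these entries can also be stated as shifts from the level of the geometry. Set against B3LYP-D3(BJ)/def2-SVP, M06-2X/6-31G(d)//B3LYP-D3(BJ)/def2-SVP raises the barrier, counted from the separated molecules, by 2.5 kcal/mol; both barriers are in electronic energy in the gas phase. In the same way, set against B3LYP-D3(BJ)/def2-SVP, PBE0-D3(BJ)/def2-TZVP//B3LYP-D3(BJ)/def2-SVP raises the barrier, counted from the separated molecules, by 3.4 kcal/mol; both barriers are in electronic energy in the gas phase.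

Continuum solvent enters last, with two models for each of two solvents. Going from the gas phase to a conductor-like polarizable continuum model of acetonitrile at B3LYP-D3(BJ)/def2-SVP, in electronic energy, raises the barrier, counted from the separated molecules, by 3.6 kcal/mol. Beside this stands the second model of the same solvent: going from the gas phase to the SMD (solvation model based on density) continuum model of acetonitrile at B3LYP-D3(BJ)/def2-SVP, in electronic energy, raises the barrier, counted from the separated molecules, by 2.5 kcal/mol. For the other solvent, going from the gas phase to a conductor-like polarizable continuum model of toluene at B3LYP-D3(BJ)/def2-SVP, in electronic energy, raises the barrier, counted from the separated molecules, by 2.0 kcal/mol. Its second model completes the set: going from the gas phase to the SMD (solvation model based on density) continuum model of toluene at B3LYP-D3(BJ)/def2-SVP, in electronic energy, moves the barrier, counted from the separated molecules, by 0.9 kcal/mol: the two values count as about the same.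

The ring closure remains to be placed. The step has a reaction energy that comes to -33.4 kcal/mol in electronic energy between the minima at the two ends of the path at B3LYP-D3(BJ)/def2-SVP in the gas phase. The path has a reaction energy that comes to -37.6 kcal/mol in electronic energy between the minima at the two ends of the path at ωB97M-V/def2-TZVP//B3LYP-D3(BJ)/def2-SVP in the gas phase.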